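`[CH:1]#[N+:2][S-:3].CCS(=O)(=O)[C:4]#[N:8]`

Look at C1 and trade its hydrogen for a methyl group: that is the single change between the two reactions in front of you. The hydrogen member starts from `[CH:1]#[N+:2][S-:3]`, the methyl member from `C[C:1]#[N+:2][S-:3]`, and each meets the same partner, `CCS(=O)(=O)[C:4]#[N:8]`. Written out for the methyl member, the reaction is `C[C:1]#[N+:2][S-:3].CCS(=O)(=O)[C:4]#[N:8]>>CCS(=O)(=O)[c:4]1[s:3][n:2][c:1](C)[n:8]1`. The product of the methyl member is `CCS(=O)(=O)c1nc(C)ns1`, which holds a five-membered ring, and the hydrogen member ends at `CCS(=O)(=O)c1ncns1`.

What can you read off the drawing? C1 is joined to N2, and N2 to S3. The partner brings C4 and N8, the two atoms of its cyano group, with an ethylsulfonyl group on C4. Two bonds form: C1-N8 and S3-C4. Where does the change sit, then? Right on C1, an atom that gains a bond. The other new bond starts at S3, past N2, at the other end of that molecule.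

That leaves you with three questions. What happens to the barrier when the hydrogen gives way to the methyl group? Do C1-N8 and S3-C4 both respond at the transition state, or one of them alone? And where does the step end in each case?

Take the barrier now. A word on the energies: the level is ωB97M-V/def2-TZVP//B3LYP-D3(BJ)/def2-SVP in the gas phase and the energies are given in electronic energy, unless something else is named; a barrier is counted from the separated molecules. As computed, going from the hydrogen member to the methyl member lowers the barrier in electronic energy above the separated molecules at ωB97M-V/def2-TZVP//B3LYP-D3(BJ)/def2-SVP in the gas phase by 2.4 kcal/mol, from 1.3 kcal/mol to -1.1 kcal/mol. For a second look at the same pair, the barrier in electronic energy above the separated molecules at B3LYP-D3(BJ)/def2-SVP in the gas phase for the methyl member, -6.0 kcal/mol, is lower than that for the hydrogen member, -3.0 kcal/mol.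

Now put the two transition states next to each other and go through them bond by bond. A word on how progress is counted: the bond orders are of Wiberg's kind, in the IAO basis, at B3LYP-D3(BJ)/def2-SVP. As for the position on the path, the transition state is early in both members. Your eye goes to C1-N8, the bond at the atom that carries the change. In the optimised structures, C1-N8 at the transition state of the methyl member, 2.37 Å, is longer than that bond at the transition state of the hydrogen member, 2.32 Å. Next comes S3-C4, at the other end of the molecule. For this bond, the calculation finds that S3-C4 at the transition state of the methyl member, 2.40 Å, is shorter than that bond at the transition state of the hydrogen member, 2.48 Å.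

How far has each new bond come in its bond order? Across the pair, the two members are about the same in the share of its change in bond order that C1-N8 has made and the share of its change in bond order that S3-C4 has made, all at the transition state.

Where does each step end? On the computed energies, the reaction energy in electronic energy between the separate, relaxed molecules of the two sides at ωB97M-V/def2-TZVP//B3LYP-D3(BJ)/def2-SVP in the gas phase for the hydrogen member, -67.9 kcal/mol, is lower than that for the methyl member, -65.2 kcal/mol.

Which of the two new distances at the transition state goes with the lower barrier here?

In this pair the lower barrier in electronic energy above the separated molecules at ωB97M-V/def2-TZVP//B3LYP-D3(BJ)/def2-SVP in the gas phase goes with the shorter S3-C4 distance at the transition state.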